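Take the bonds that have to be made and broken in this step, and read them off the drawing with me: `CC(C)/[CH:9]=[S+:2]/[O-:4].[CH2:3]=[CH2:5]>>CC(C)[C@@H:9]1[S:2][O:4][CH2:5][CH2:3]1`. Which bonds have to be made? Two bonds form, C9-C3 and O4-C5, and they tie the carbon end and the oxygen end of the first molecule to the two methylene ends of ethene. And what has to give way? As drawn, no bond breaks outright: C9-S2 drops to a single bond, and C3-C5 drops to a single bond. You find S2 bonded to C9 and to O4 on both sides of the arrow, and the formal charges on S2 and O4 are gone on the right. The product is a ring of five atoms, C9, S2, O4, C5 and C3, with the isopropyl group on C9.

The step drawn here, read from left to right, is a 1,3-dipolar cycloaddition of a sulfine (a thiocarbonyl oxide) to an alkene.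

At the saddle point the reacting atoms form a ring of five atoms. That saddle point and the minima on both sides were optimised at B3LYP-D3(BJ)/def2-SVP, and every other level you meet today is a single point on those geometries. So what are the open questions? How high is the barrier at each level, and how far do the numbers differ from one level to the next?

Barriers are counted from the separated molecules; unless something else is named they are given in electronic energy, in the gas phase, at B3LYP-D3(BJ)/def2-SVP. Start where the geometry was found: the calculation gives the step a 10.0 kcal/mol barrier in electronic energy above the separated molecules at B3LYP-D3(BJ)/def2-SVP in the gas phase. Now move to another basis set on those same geometries, and you find a 17.9 kcal/mol barrier in electronic energy above the separated molecules at B3LYP-D3(BJ)/def2-TZVP//B3LYP-D3(BJ)/def2-SVP in the gas phase. Next, take another functional on that basis set, and the step carries a 20.0 kcal/mol barrier in electronic energy above the separated molecules at M06-2X/def2-TZVP//B3LYP-D3(BJ)/def2-SVP in the gas phase.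

What about the far end of the path, the product set against the reactants? Here you start from a reaction energy in electronic energy between the separate, relaxed molecules of the two sides at B3LYP-D3(BJ)/def2-SVP in the gas phase that comes to -45.6 kcal/mol. The next level brings a reaction energy in electronic energy between the separate, relaxed molecules of the two sides at B3LYP-D3(BJ)/def2-TZVP//B3LYP-D3(BJ)/def2-SVP in the gas phase that comes to -28.3 kcal/mol. The remaining one brings a reaction energy in electronic energy between the separate, relaxed molecules of the two sides at M06-2X/def2-TZVP//B3LYP-D3(BJ)/def2-SVP in the gas phase that comes to -38.2 kcal/mol.

Now set each barrier against the level of the geometry, in the same order. In electronic energy in the gas phase, the change from B3LYP-D3(BJ)/def2-SVP to B3LYP-D3(BJ)/def2-TZVP//B3LYP-D3(BJ)/def2-SVP raises the barrier, counted from the separated molecules, by 7.8 kcal/mol. And for the remaining level, in electronic energy in the gas phase, the change from B3LYP-D3(BJ)/def2-SVP to M06-2X/def2-TZVP//B3LYP-D3(BJ)/def2-SVP raises the barrier, counted from the separated molecules, by 10.0 kcal/mol.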